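What can be trusted before any calculation is what the drawings show, so the drawings come first. In the bromo member, `Br[C:4]#[N+:5][O-:6].O=C1C=CC(=O)N1C[CH:3]=[CH2:7]>>O=C1C=CC(=O)N1C[C@H:3]1[C:4](Br)=[N:5][O:6][CH2:7]1`, a bromine atom sits directly on C4, the carbon at one end of the chain C4, N5, O6. In the other partner, `[CH2:7]=[CH:3]CN1C(=O)C=CC1=O`, C7 is a terminal methylene carbon. Its neighbour C3 carries one hydrogen and a methylene link to the nitrogen of a ring of five atoms with two carbonyl groups. That ring keeps its own double bond in the drawn product, and the same partner appears in all five members.

Which bonds have to change? Two bonds form, C4-C3 and O6-C7, and the reacting atoms C3, C4, N5, O6 and C7 make up a ring of five atoms at the transition state. C3-C7 drops to a single bond. C4-N5 is drawn triple on the left of the reaction and double on the right. The bromo product, `O=C1C=CC(=O)N1C[C@@H:3]1[CH2:7][O:6][N:5]=[C:4]1Br`, shows the new ring, with oxygen and nitrogen bonded to each other and the bromine still on C4.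

What differs, then? The group on C4 varies, and nothing else does. The bromo member starts from `[O-:6][N+:5]#[C:4]Br`, the methyl member from `C[C:4]#[N+:5][O-:6]`, the chloro member from `[O-:6][N+:5]#[C:4]Cl`, the hydrogen member from `[CH:4]#[N+:5][O-:6]` and the vinyl member from `C=C[C:4]#[N+:5][O-:6]`. Each group therefore stands directly on an atom that takes up a new bond. By the atom bound to C4, the members fall into three sets: the bromo and chloro members carry a halogen there, the methyl and vinyl members carry a carbon, and the hydrogen member carries hydrogen. The vinyl group alone brings a double bond of its own, joined to C4.

How high is the climb in each set, and what moves along with it? One convention comes first: what follows is electronic energy at ωB97M-V/def2-TZVP on geometries from B3LYP-D3(BJ)/def2-SVP in the gas phase wherever nothing else is named, with each barrier counted from the separated molecules.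

Start with a halogen beside a carbon group: the barrier in electronic energy above the separated molecules at ωB97M-V/def2-TZVP//B3LYP-D3(BJ)/def2-SVP in the gas phase for the bromo member, 9.5 kcal/mol, is lower than that for the methyl member, 13.3 kcal/mol. What of the other halogen, set beside hydrogen? The barrier in electronic energy above the separated molecules at ωB97M-V/def2-TZVP//B3LYP-D3(BJ)/def2-SVP in the gas phase for the chloro member, 8.2 kcal/mol, is lower than that for the hydrogen member, 14.3 kcal/mol. That leaves the vinyl group on C4, where the calculation finds a 12.6 kcal/mol barrier in electronic energy above the separated molecules at ωB97M-V/def2-TZVP//B3LYP-D3(BJ)/def2-SVP in the gas phase for the vinyl member. How wide is the spread? It comes to a range of 6.1 kcal/mol between the lowest and the highest value of the barrier in electronic energy above the separated molecules at ωB97M-V/def2-TZVP//B3LYP-D3(BJ)/def2-SVP in the gas phase in the series.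

The saddle point itself needs inspection too. How far have the new bonds come there? One term has to be fixed: by bond order is meant the Wiberg bond order in the IAO basis, at B3LYP-D3(BJ)/def2-SVP. In the calculation, the transition state is early in all five members. For the two halogens, the two forming bonds have made 24% of their change in bond order on average at the transition state of the chloro member, and the two forming bonds have made 25% of their change in bond order on average at the transition state of the bromo member. For the other three groups, the two forming bonds have made 28% of their change in bond order on average at the transition state of the hydrogen member, the two forming bonds have made 28% of their change in bond order on average at the transition state of the methyl member and the two forming bonds have made 28% of their change in bond order on average at the transition state of the vinyl member.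

How evenly do the two new bonds share the change? The optimised structures carry a synchronicity of 0.92 at the transition state of the bromo member, a synchronicity of 0.92 at the transition state of the methyl member and a synchronicity of 0.92 at the transition state of the chloro member. The remaining two have a synchronicity of 0.90 at the transition state of the hydrogen member and a synchronicity of 0.90 at the transition state of the vinyl member.

Now the reaction energies, each to be checked against the climb. The chloro group on C4 comes with a reaction energy for the chloro member of -61.7 kcal/mol in electronic energy between the separate, relaxed molecules of the two sides at ωB97M-V/def2-TZVP//B3LYP-D3(BJ)/def2-SVP in the gas phase. With bromine on C4, the calculation arrives at a reaction energy for the bromo member of -58.8 kcal/mol in electronic energy between the separate, relaxed molecules of the two sides at ωB97M-V/def2-TZVP//B3LYP-D3(BJ)/def2-SVP in the gas phase. The vinyl group brings a reaction energy for the vinyl member of -51.8 kcal/mol in electronic energy between the separate, relaxed molecules of the two sides at ωB97M-V/def2-TZVP//B3LYP-D3(BJ)/def2-SVP in the gas phase. The methyl group has a reaction energy for the methyl member of -50.9 kcal/mol in electronic energy between the separate, relaxed molecules of the two sides at ωB97M-V/def2-TZVP//B3LYP-D3(BJ)/def2-SVP in the gas phase. With hydrogen on C4 there is a reaction energy for the hydrogen member of -50.4 kcal/mol in electronic energy between the separate, relaxed molecules of the two sides at ωB97M-V/def2-TZVP//B3LYP-D3(BJ)/def2-SVP in the gas phase.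

Does the reaction energy go along with the barrier here?

Among the five members, in every pair that differs in both, the lower barrier in electronic energy above the separated molecules at ωB97M-V/def2-TZVP//B3LYP-D3(BJ)/def2-SVP in the gas phase goes with the lower reaction energy between the separate, relaxed molecules of the two sides.

Next come the distances at the transition state. In rising order of the length of C4-C3 at the transition state: the vinyl member, 2.21 Å, and the hydrogen member, 2.22 Å, and the methyl member, 2.22 Å, about the same; the bromo member, 2.26 Å, and the chloro member, 2.28 Å, about the same.

Does the C4-C3 distance go along with the barrier?

Among the five members, in every pair that differs in both, the lower barrier in electronic energy above the separated molecules at ωB97M-V/def2-TZVP//B3LYP-D3(BJ)/def2-SVP in the gas phase goes with the longer C4-C3 distance at the transition state; in two further pairs the barrier differs though that distance does not.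

The other new bond is O6-C7. The computed geometries have an O6-C7 distance of 2.37 Å at the transition state of the chloro member, an O6-C7 distance of 2.34 Å at the transition state of the bromo member and an O6-C7 distance of 2.34 Å at the transition state of the hydrogen member. The remaining two carry an O6-C7 distance of 2.29 Å at the transition state of the methyl member and an O6-C7 distance of 2.29 Å at the transition state of the vinyl member.

Does the O6-C7 distance go along with the barrier?

Among the five members, in four of the five pairs that differ in both, the lower barrier in electronic energy above the separated molecules at ωB97M-V/def2-TZVP//B3LYP-D3(BJ)/def2-SVP in the gas phase goes with the longer O6-C7 distance at the transition state, in the other one with the shorter; in three further pairs the barrier differs though that distance does not.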